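`C1C[N+:6]([O-:3])=[CH:1]C1.C/[CH:5]=[CH:2]/CO>>C[C@@H:5]1[C@@H:1]2CCC[N:6]2[O:3][C@H:2]1CO`

`C1C[N+:6]([O-:3])=[CH:1]C1.C/[CH:5]=[CH:2]/C>>C[C@@H:5]1[C@@H:1]2CCC[N:6]2[O:3][C@H:2]1C`

Taken from left to right as drawn, the one reaction is a 1,3-dipolar cycloaddition of a nitrone to an alkene and so is the other.

The hydroxymethyl member and the methyl member have the same nitrone on the left-hand side: a five-membered ring of N6, C1 and three methylene carbons, with a double bond between N6 and C1. O3 is bonded to N6; N6 carries the positive formal charge and O3 the negative one. Beside the nitrone stands an alkene whose double bond joins C5 and C2, with a methyl group on C5. The right-hand side of each reaction is a single molecule. It has two new bonds: C1-C5 forms and O3-C2 forms. C1-N6 drops to a single bond, and C5-C2 drops to a single bond. The formal charges on N6 and O3 are gone. A new five-membered ring of O3, N6, C1, C5 and C2 closes, and it shares the C1-N6 bond with the nitrone's ring. The one group that is changed sits on C2: a hydroxymethyl group in the hydroxymethyl member, a methyl group in the methyl member. On both sides it stands on an atom whose bonds change: on the alkene carbon C2 on the left-hand side, and on the ring carbon C2, bonded to O3, on the right-hand side.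

For both members the reaction energy is taken between the separate, relaxed molecules of the two sides, right-hand side less left-hand side; structures are not part of the comparison: reactants and products are those optimised at B3LYP-D3(BJ)/def2-SVP for both levels; gas phase and electronic energy are common to the four reaction energies; reaction energies are ranked with their signs, the more negative being the lower, and not ranked at 1.0 kcal/mol or less apart.

The hydroxymethyl member has a reaction energy of -32.0 kcal/mol at B3LYP-D3(BJ)/def2-SVP, the methyl member one of -28.3 kcal/mol, so that the hydroxymethyl member lies 3.7 kcal/mol lower.

At ωB97M-V/def2-TZVP, -35.7 kcal/mol is computed as the reaction energy of the hydroxymethyl member, -33.0 kcal/mol as that of the methyl member, so that the hydroxymethyl member lies 2.7 kcal/mol lower.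

The methyl member's reaction energy less the hydroxymethyl member's equals the energy of an exchange on paper, in which the methyl member's reaction runs forwards and the hydroxymethyl member's backwards.

Between B3LYP-D3(BJ)/def2-SVP and ωB97M-V/def2-TZVP the shifts in reaction energy are -3.7 kcal/mol for the hydroxymethyl member, -4.7 kcal/mol for the methyl member; that takes the difference from +3.7 kcal/mol to +2.7 kcal/mol: a change of 1.0 kcal/mol.

The count for this class covers 278 pairs built from 342 reactions: signs aside, the median is 3.6 kcal/mol for a reaction energy's shift and 0.8 kcal/mol for a difference's change, and 1.7 kcal/mol bounds the change in eight pairs out of ten; for the 191 pairs that can be ranked at B3LYP-D3(BJ)/def2-SVP, the ranking at ωB97M-V/def2-TZVP is the same in 161, reversed in 1 and too close to call in 29; this pair was itself counted.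

For a pair of the class that was not counted, no correction is applied: the difference at B3LYP-D3(BJ)/def2-SVP is taken over at ωB97M-V/def2-TZVP, and eight times out of ten that misses by 1.7 kcal/mol or less; in 161 of the 191 ranked pairs the lower member stays the same; one reaction energy alone shifts by 3.6 kcal/mol in the median, at least double the 0.8 kcal/mol of a difference; what is measured is the change of level, not the error of either level.

Held against that rule, this pair's difference changes by 1.0 kcal/mol, within the rule's 1.7 kcal/mol; the hydroxymethyl member stays the lower member, at B3LYP-D3(BJ)/def2-SVP and at ωB97M-V/def2-TZVP.

How often such an estimate holds was counted on some computed cases of the class; for further cases it may hold less often.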